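The problem as it is set: in `[H]/N=[C:2](/[NH2:4])[C:7](N)(N)O>>N[CH:7](N)O.N=[C:2]=[NH:4]` the reactant `[H]/N=[C:2](/[NH2:4])[C:7](N)(N)O` falls apart into `N[CH:7](N)O` and `N=[C:2]=[NH:4]`. How high is the barrier, and how long are C7-H4, N4-H4 and C7-C2 at the transition state? The convention is this: unless something else is named, an energy here is an electronic energy at M06-2X/def2-TZVP on geometries from B3LYP-D3(BJ)/def2-SVP in the gas phase, and a barrier is counted from the minimum at the reactant end of the path.

What has to be known at the outset is which bonds change, and the drawn structures tell that. H4 sits on the amino nitrogen N4, which is bonded to C2, and C2 is bonded to C7, the carbon that carries two amino groups and a hydroxyl group. C7-H4 forms, N4-H4 breaks and C7-C2 breaks. The reacting atoms N4, C2, C7 and H4 close a ring of four atoms at the transition state.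

What would one say from the structures alone? The forecaster reasoned that a hydrogen transfer through so small a ring should be costly. It thought that the cumulated product and a weak bond between two heteroatom-laden carbons should bring the cost down again. The forecaster expected the bond between the two carbons to be stretched a good way toward cleavage at the saddle point, since its breaking was thought to build the cumulene. The hydrogen transfer should be less advanced, the forecaster argued, leaving the new bond to carbon moderately longer than a finished one.

Now the height of the climb. For this step the calculation gives a barrier in electronic energy above the minimum at the reactant end of the path at M06-2X/def2-TZVP//B3LYP-D3(BJ)/def2-SVP in the gas phase that comes to 99.7 kcal/mol. Set against that, the blind forecast of 49.0 kcal/mol for the barrier in electronic energy above the minimum at the reactant end of the path at M06-2X/def2-TZVP//B3LYP-D3(BJ)/def2-SVP in the gas phase came out 50.7 kcal/mol too low.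

Next, where do the atoms stand at the top? The optimised saddle point shows 1.48 Å for C7-H4 and 1.26 Å for N4-H4 and 2.18 Å for C7-C2 at the transition state. For reference, the path starts with C7-C2 at 1.55 Å at the reactant end of the path and N4-H4 at 1.01 Å. On the carbon-carbon distance, the blind forecast of 2.05 Å for C7-C2 at the transition state came out 0.13 Å too short, which counts as a hit. The forecast of 1.45 Å for C7-H4 came out 0.03 Å too short, which counts as a hit.

How far has each bond changed? Here bond orders are Wiberg bond orders in the IAO basis and charges are IAO charges, at B3LYP-D3(BJ)/def2-SVP. By that count, C7-C2 stands at 70% of its change in bond order at the transition state, while C7-H4 stands at 31% of its change in bond order. Which motion carries the system over the top? The saddle point has a single imaginary frequency of 2133i cm-1, and of the stretching of the three forming and breaking bonds in the imaginary mode, C7-H4 makes up 64%.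

The answer: a barrier of 99.7 kcal/mol in electronic energy above the minimum at the reactant end of the path at M06-2X/def2-TZVP//B3LYP-D3(BJ)/def2-SVP in the gas phase; C7-H4 at 1.48 Å and N4-H4 at 1.26 Å and C7-C2 at 2.18 Å at the transition state.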